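`O=S(c1c[cH:3][c:4]([c:2]([O:8]C)c1)-[n:7]1[c:10]2c(n[cH:9]1)c(=O)[nH]c(N)[n:6]2)(=O)N1CCCCC1`

A: This molecule joins a purine and a benzene ring by a single bond: N7 of the purine's imidazole ring is bonded to C4 of the benzene ring. The purine's other ring holds a carbonyl and an amino group, and the benzene ring carries, para to C4, a sulfonyl group whose sulfur is bonded to the nitrogen of a piperidine ring. Here it is: `O=S(c1c[cH:3][c:4]([c:2]([O:8]C)c1)-[n:7]1[c:10]2c(n[cH:9]1)c(=O)[nH]c(N)[n:6]2)(=O)N1CCCCC1`

B: What moves?

A: The step is a turn about the bond linking two aromatic rings, by way of the flat form. The axis is N7-C4, and the purine swings about it. Every bond stays in place, and one drawing serves start and end. The source of energies and structures is OrbMol v2 (a neural network potential).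

B: What flanks the axis?

A: Next to the axis, C2 bears a methoxy group, C3 bears a hydrogen, C10 belongs to a fused ring and C9 bears a hydrogen.

B: Which passage did the run follow?

A: At the top of the barrier C10 faces C3 and C9 faces C2. A second flat form, C10 beside C2, was left out.

B: The blind forecast came first, from the drawing alone. The forecaster noted that only one position beside the moving bond carried a substituent, the methoxy on C2, while C3 held just H3. In the arrangement drawn, H3 was taken to point towards the ring nitrogen N6, whose lone pair offered a mild attraction rather than a clash, and the wide exterior angles of the smaller ring were thought to splay the neighbours apart. On the other edge, H9 on C9 faced O8, a tight contact that the forecaster judged partly favourable, a polarised hydrogen meeting a lone pair, with the methyl lying away from the moving bond. The forecaster then weighed the conjugation regained between nitrogen and aryl ring, helped a little by the electron-withdrawing sulfonyl group para to C4, against the residual repulsion at O8 and H9 and the approach of H3 to N6. The conclusion was a twisted minimum, more twisted than an unsubstituted analogue on account of the methoxy, and a low barrier through the plane, far below what a true clash at both positions would give.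

A: Now the calculation. The potential approximates ωB97M-V in def2-TZVPD. The run followed the turn from the starting form to the final form. The zero is the starting minimum, with gas-phase electronic energy. The path crosses a saddle point 4.8 kcal/mol above the start. One initial conformer lies behind the barrier. For the barrier the guess came to 2.8 kcal/mol, 2.0 kcal/mol too low.

B: And the two ends?

A: The end minus the start is 0.3 kcal/mol, too little to call one the lower.

B: How do the rings move?

A: The angle between the two ring planes goes from about 50° in the starting form to 1° at the top of the barrier and to about 50° in the final form. The guess for the twist at the start, 52°, lay about 2° too wide. The dihedral angle C10-N7-C4-C2 measures 179° at the top of the barrier.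

B: What happens at the hinge?

A: N7-C4 is 1.42 Å in the starting form, 1.43 Å at the top of the barrier and 1.42 Å in the final form. The angle N7-C4-C2 runs from 120° through 123° at the top of the barrier to 120°.

B: And the contacts on each edge?

A: At the top of the barrier, where C10 meets C3, N6···H3 is down to 2.07 Å. On the edge where C9 faces C2, the closest contact at the top of the barrier is H9···O8 at 2.03 Å.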